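What barrier does the step `C[C:8](C)=[N+:6]=[CH-:9].N[CH:2]=O>>C[C:8](C)([N:6]=[CH2:9])[C:2](N)=O` have, and what do I allow for on a next step of its kind?

C9-H2 and C8-C2 have to be made, and C2-H2 has to be broken. A class here gathers steps in which the same bonds change; in this step a carbon-carbon bond forms, a carbon-hydrogen bond forms, a carbon-hydrogen bond breaks and a carbon-nitrogen double bond becomes a single bond; its fellow members are steps that start from two molecules, from a public data set, recomputed here. The class takes in which changing bonds share an atom and leaves out all else in a structure; in size the members go up to 9 non-hydrogen atoms.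

Let us take the two molecules one at a time. One molecule, `C[C:8](C)=[N+:6]=[CH-:9]`, is built on a chain of three atoms, C8, N6 and C9, joined by two double bonds. C8, at one end, carries two methyl groups and bears no hydrogen. N6, in the middle, bears the formal positive charge. C9, at the other end, carries one hydrogen and bears the formal negative charge. The other molecule, `N[CH:2]=O`, is formamide: C2 carries an amino group, a double-bonded oxygen and H2, its one hydrogen. In the step, H2 passes from C2 to C9, and C2 attaches to C8. C8-N6 drops to a single bond, and the two formal charges are gone. Two molecules have become one, `[CH2:9]=[N:6][C:8](C)(C)[C:2](N)=O`. New in it are C8-C2 and C9-H2. C8 now bears two methyl groups, N6 and C2. C9 is a methylene end, with two hydrogens and a double bond to N6. C2 is now the amide carbon attached to C8.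

Gas phase, electronic energies, barriers from the separated molecules; the geometries come from B3LYP-D3(BJ)/def2-SVP. This step's barrier is 18.0 kcal/mol at B3LYP-D3(BJ)/def2-SVP and 21.7 kcal/mol at ωB97M-V/def2-TZVP: it moves by +3.7 kcal/mol. Eight of ten of the 54 steps of its class computed alike show a move between +0.2 kcal/mol and +5.4 kcal/mol, with a median of +3.3 kcal/mol: this step lies inside that span. In eight of ten or more of these steps the class's median, added to the barrier at B3LYP-D3(BJ)/def2-SVP, gave the barrier at ωB97M-V/def2-TZVP to within 3.1 kcal/mol: on a next step of the class computed alike allow for that much. For this step the sum of 18.0 kcal/mol and the median is 21.3 kcal/mol; the barrier at ωB97M-V/def2-TZVP is 21.7 kcal/mol, 0.4 kcal/mol away, within the allowance; without the median the distance is 3.7 kcal/mol. This step belongs to the 54 steps counted.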